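`C/[N:6]=[C:7](\C)[O:8][c:2]1ccccc1C(=O)C(F)(F)F>>C[N:6]([C:7](C)=[O:8])[c:2]1ccccc1C(=O)C(F)(F)F`

`CCC(=O)c1cccc[c:2]1[O:8]/[C:7](C)=[N:6]/C>>CCC(=O)c1cccc[c:2]1[N:6](C)[C:7](C)=[O:8]`

The two reactions drawn here belong to one class: read from left to right, each is a Chapman rearrangement.

The trifluoroacetyl member and the propanoyl member share one reacting core. Each reactant is an aryl imidate: ring carbon C2 carries O8, O8 is bonded to C7, C7 bears a methyl group and is double-bonded to N6, and N6 bears a methyl group of its own. In both members, C2-N6 forms and C2-O8 breaks in the same step, and the ring ends up on nitrogen. Within the same stretch of atoms, O8-C7 rises to a double bond and C7-N6 drops to a single bond.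

Each product is a tertiary amide. N6 now holds three carbons: its methyl group, ring carbon C2 and C7. C7 keeps its methyl group and has O8 as its carbonyl oxygen, which makes an acetyl group on nitrogen.

The one changed group is the ketone's acyl group, on the ring carbon next to C2. In the trifluoroacetyl member, its carbonyl carbon bears a trifluoromethyl group; in the propanoyl member, that carbon bears an ethyl group. This group is further off: it stands on none of C2, O8, C7 and N6, and it is bonded to none of them. It appears unchanged in the product of each member, on the same ring carbon.

The geometries come from B3LYP-D3(BJ)/def2-SVP for both levels; all barriers here are electronic energies in the gas phase; gaps of 1.0 kcal/mol or less are left uncalled; a barrier means, for both members, the height above the reactant at its lowest located minimum.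

The trifluoroacetyl member comes to a barrier of 32.5 kcal/mol at M06-2X/def2-TZVP, the propanoyl member to one of 36.6 kcal/mol, a gap of 4.1 kcal/mol with the trifluoroacetyl member as the lower.

The trifluoroacetyl member's barrier stands at 30.4 kcal/mol and the propanoyl member's at 34.4 kcal/mol at ωB97M-V/def2-TZVP, a gap of 4.0 kcal/mol with the trifluoroacetyl member as the lower.

The barriers move by -2.1 kcal/mol for the trifluoroacetyl member and by -2.2 kcal/mol for the propanoyl member between M06-2X/def2-TZVP and ωB97M-V/def2-TZVP: the gap (the propanoyl member's barrier less the trifluoroacetyl member's) goes from +4.1 kcal/mol to +4.0 kcal/mol and so moves by 0.1 kcal/mol.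

Taking the counted pairs of the class together, 178 pairs of 132 reactions, the median size of a barrier's move is 3.0 kcal/mol, that of a gap's move 0.3 kcal/mol; 0.5 kcal/mol or less holds for eight of ten gaps; of the 97 pairs whose gap is called at M06-2X/def2-TZVP, the order is kept at ωB97M-V/def2-TZVP by 88, turned round by none and too close to call for 9; this pair is among those counted.

With a further pair of the class in view, what the gap is at M06-2X/def2-TZVP serves as the estimate at ωB97M-V/def2-TZVP, and 0.5 kcal/mol is what eight of ten keep within; against a gap's 0.3 kcal/mol, a barrier's own median move is 3.0 kcal/mol: twice as much or more; these numbers are on the change of level alone, not on how true either level is.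

Worked on this pair: a move of 0.1 kcal/mol, within the 0.5 kcal/mol that eight of ten keep; the trifluoroacetyl member has the lower barrier at M06-2X/def2-TZVP and at ωB97M-V/def2-TZVP alike: the order holds.

How often such an estimate holds was counted on some computed cases of the class; for further cases it may hold less often.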